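`C/[C:8](C1CCCC1)=[S+:9]\[O-:7].FC(F)(F)[C:2]#[CH:5]>>C[C@:8]1(C2CCCC2)[S:9][O:7][CH:5]=[C:2]1C(F)(F)F`

`CC(C)(C)/[C:8](C)=[S+:9]/[O-:7].FC(F)(F)[C:2]#[CH:5]>>CC(C)(C)[C@@:8]1(C)[S:9][O:7][CH:5]=[C:2]1C(F)(F)F`

The pair shown is made of two reactions of a single class: from left to right as drawn, a 1,3-dipolar cycloaddition of a sulfine (a thiocarbonyl oxide) to an alkyne each time.

Both the cyclopentyl member and the tert-butyl member start from the same alkyne, in which C5 carries hydrogen and C2 carries the trifluoromethyl group. Both also have a sulfine unit in which C8 bears a methyl group and is doubly bonded to S9, with a positive formal charge on S9 and a negative one on O7. The left-hand side of each reaction holds these two separate molecules, the sulfine and the alkyne. The right-hand side holds one molecule, a five-membered ring of C8, S9, O7, C5 and C2, with no formal charges. Two new bonds stand in that ring, C8-C2 and O7-C5. Of the bonds on the left, C8-S9 drops to a single bond, and C2-C5, a triple bond on the left, is a double bond on the right. The one group that is changed is the substituent on C8: a cyclopentyl ring, joined through one of its ring carbons, in the cyclopentyl member, and a tert-butyl group, joined through its quaternary carbon, in the tert-butyl member. On both sides it stands directly on C8, one of the atoms whose bonds change, and on the right-hand side that places it beside the new bond C8-C2.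

Structures are not part of the comparison: reactants and products are those of B3LYP-D3(BJ)/def2-SVP, and so are the harmonic frequencies; only the kind of energy changes; level and medium stay B3LYP-D3(BJ)/def2-SVP and the gas phase; which member has the lower, that is the more negative, reaction energy is said only for differences above 1.0 kcal/mol; for both members the reaction energy is taken between the separate, relaxed molecules of the two sides, right-hand side less left-hand side; in the free energies the temperature is 298.15 K and each molecule is an ideal gas at 1 atm; two molecules end as one in both reactions: translation and rotation are given up for vibration, a loss of entropy that the free energy counts and the electronic energy does not.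

For the reaction energy in electronic energy the calculation returns -71.9 kcal/mol for the cyclopentyl member and -67.4 kcal/mol for the tert-butyl member; the two differ by 4.5 kcal/mol, with the cyclopentyl member the lower.

The cyclopentyl member has a reaction energy of -53.6 kcal/mol in free energy, the tert-butyl member one of -48.7 kcal/mol; the cyclopentyl member's reaction energy is the lower of the two, by 4.9 kcal/mol.

The tert-butyl member's reaction energy less the cyclopentyl member's equals the energy of an exchange on paper, in which the tert-butyl member's reaction runs forwards and the cyclopentyl member's backwards.

On going from electronic energy to free energy the reaction energy of the cyclopentyl member shifts by +18.3 kcal/mol, the one of the tert-butyl member by +18.7 kcal/mol; that takes the difference from +4.5 kcal/mol to +4.9 kcal/mol: a change of 0.4 kcal/mol.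

In this class, where 566 pairs of 461 reactions are counted, a pair's difference changes by a median of 0.6 kcal/mol, against 17.2 kcal/mol for a reaction energy alone, both as sizes; in eight pairs out of ten the change is 1.0 kcal/mol or less; 435 pairs can be ranked in electronic energy, and in free energy the ranking is unchanged in 403, reversed in none and lost, as too close, in 32; this pair was itself counted.

For a pair of the class that was not counted, take the difference in free energy to be its value in electronic energy: within 1.0 kcal/mol of that value eight times out of ten; of the 435 ranked pairs the ranking survives in 403; the 0.6 kcal/mol of a difference compares with 17.2 kcal/mol for a reaction energy on its own: at least double; the accuracy of the harmonic treatment is not what these counts test.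

Carried over unchanged, this pair's difference would be off by 0.4 kcal/mol, within the 1.0 kcal/mol allowed; and the cyclopentyl member keeps the lower reaction energy from electronic energy to free energy.

How often such an estimate holds was counted on some computed cases of the class; for further cases it may hold less often.

A basis as small as def2-SVP describes oxidised sulfur poorly. The electronic reaction energies are better taken from ωB97M-V/def2-TZVP, which on the same geometries gives -59.2 kcal/mol for the cyclopentyl member and -54.0 kcal/mol for the tert-butyl member.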